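We start at the reactant end of the path and read the two partners as they are drawn. One is `CC(C)/[CH:9]=[N+:4]1\CCC(=O)[N-:7]1`. Its C9 carries a hydrogen and an isopropyl group and is double-bonded to N4, which bears the positive charge. N4 is bonded to N7, which bears the negative charge. N7 is also bonded to a carbonyl carbon, and two methylene groups lead from that carbon back to N4. The ring of this partner has five atoms. The other partner is `C[CH:5]=[O:8]`. Its C5 carries a methyl group and a hydrogen and is double-bonded to O8. Written as one line, the step is `CC(C)/[CH:9]=[N+:4]1\CCC(=O)[N-:7]1.C[CH:5]=[O:8]>>CC(C)[C@@H:9]1[N:4]2CCC(=O)[N:7]2[O:8][C@H:5]1C`.

As drawn, from left to right, this step is a 1,3-dipolar cycloaddition of an azomethine imine to a carbonyl group. This way round is one of two ways in which these two partners could add; calculation alone does not settle which way such partners take in an experiment.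

The drawing tells us which bonds have to change. Two bonds form, C9-C5 and N7-O8. C9-N4 drops to a single bond, and C5-O8 drops to a single bond. The drawn product, `CC(C)[C@@H:9]1[N:4]2CCC(=O)[N:7]2[O:8][C@H:5]1C`, has two five-membered rings that share a nitrogen-nitrogen bond. N4 and N7 carry no formal charge there. We leave two things open for now: where the transition state lies on the way, and how the two new bonds share out their change.

We fix our terms at this point. What follows is electronic energy at B3LYP-D3(BJ)/def2-SVP in the gas phase, with each barrier counted from the complex of the two partners, wherever nothing else is named. Bond orders are Wiberg bond orders in the IAO basis.

We keep our eyes on C9-C5 and N7-O8. Once 3% of the stretch of the path in which the bonds change lies behind, the electronic energy at B3LYP-D3(BJ)/def2-SVP in the gas phase has come to 12.4 kcal/mol above the complex of the two partners; C9-C5 measures 2.60 Å (bond order 0.07), N7-O8 measures 2.60 Å (0.03).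

Where on the way does the transition state lie? The transition state is reached at 64% of the stretch of the path in which the bonds change. How high does it stand? The calculation gives a barrier of 29.9 kcal/mol above the complex of the two partners, in electronic energy at B3LYP-D3(BJ)/def2-SVP in the gas phase. Beside it stands a barrier of 31.2 kcal/mol above the complex of the two partners, in electronic energy at ωB97M-V/def2-TZVP//B3LYP-D3(BJ)/def2-SVP in the gas phase. How far have the bond changes come there? Judged by how far the bond changes have come at the transition state, 54% on average (under 40% early, over 60% late), the transition state is central; the per cent of the stretch says where it lies on the way, which is another measure.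

Do C9-C5 and N7-O8 change together or one after the other? Along the path N7-O8 lags behind C9-C5. Which of the two has come further at the transition state? C9-C5 is further along than N7-O8 at the transition state. Where does each reach the middle of its change? C9-C5 has made half of its change by 53% of the stretch of the path in which the bonds change, and N7-O8 has made half of its change by 74% of that stretch. Along the path the bonds change in one stage.

We return to C9-C5 and N7-O8 once more. Once 99% of the stretch of the path in which the bonds change lies behind, the electronic energy at B3LYP-D3(BJ)/def2-SVP in the gas phase has come to 26.5 kcal/mol above the complex of the two partners; C9-C5 measures 1.59 Å (bond order 0.92), N7-O8 measures 1.64 Å (0.74). For the whole step the calculation finds a reaction energy of 25.2 kcal/mol between the minima at the two ends of the path, in electronic energy at B3LYP-D3(BJ)/def2-SVP in the gas phase. B3LYP-D3(BJ)/def2-SVP puts this step's reaction energy too high: on the same geometries ωB97M-V/def2-TZVP gives +18.1 kcal/mol.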